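Five atoms form the ring in which the bonds change, and the reaction as drawn names them: `COC(=O)[C:2](C)=[N+:7]=[N-:5].COC(=O)CC[C:3]#[CH:9]>>COC(=O)CC[C:3]1=[CH:9][C@:2](C)(C(=O)OC)[N:7]=[N:5]1`. They are C2, N7, N5, C3 and C9. C2 bears a methyl group and an ester group, and N5 is the end of the chain of two nitrogens. C9 is the alkyne carbon with the hydrogen, and C3 carries the chain that ends in the second ester group.

As drawn, from left to right, this step is a 1,3-dipolar cycloaddition of a diazo compound to an alkyne.

Which bonds must change? Two bonds form: C2-C9 and N5-C3. C2-N7 drops to a single bond. C9-C3 is a triple bond in the alkyne and a double bond in the new ring. The transition state is s-trans: the non-reacting carbonyl group on C2 has its oxygen on the side of its bond to C2 away from the double bond C2-N7.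

How high is the saddle point on this path, and is that height one single number? A height needs a convention before it means anything. Here the level is ωB97M-V/def2-TZVP//B3LYP-D3(BJ)/def2-SVP in the gas phase, energies are told in electronic energy and a barrier is measured from the separated molecules, save where something else is named. On that convention the step has an 18.2 kcal/mol barrier above the separated molecules, in electronic energy at ωB97M-V/def2-TZVP//B3LYP-D3(BJ)/def2-SVP in the gas phase.

What becomes of that height when the kind of energy changes? Zero-point energy comes in, and the step has a 19.6 kcal/mol barrier above the separated molecules, in electronic energy with zero-point energy at ωB97M-V/def2-TZVP//B3LYP-D3(BJ)/def2-SVP in the gas phase. Enthalpy brings an 18.8 kcal/mol barrier above the separated molecules, in enthalpy at ωB97M-V/def2-TZVP//B3LYP-D3(BJ)/def2-SVP in the gas phase. The next kind gives a 34.5 kcal/mol barrier above the separated molecules, in free energy (harmonic, 1 atm) at ωB97M-V/def2-TZVP//B3LYP-D3(BJ)/def2-SVP in the gas phase. With the low modes treated differently, the step has a 34.7 kcal/mol barrier above the separated molecules, in free energy (low modes after Grimme, 1 atm) at ωB97M-V/def2-TZVP//B3LYP-D3(BJ)/def2-SVP in the gas phase.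

One choice remains among the kinds of energy. The standard state of a free energy for a dissolved substance is the fixed reference concentration at which each species is counted, in place of a fixed reference pressure of the gas. On that reference the step has a 32.6 kcal/mol barrier above the separated molecules, in free energy (harmonic, 1 M) at ωB97M-V/def2-TZVP//B3LYP-D3(BJ)/def2-SVP in the gas phase. Its counterpart with the other treatment of the low modes is a 32.8 kcal/mol barrier above the separated molecules, in free energy (low modes after Grimme, 1 M) at ωB97M-V/def2-TZVP//B3LYP-D3(BJ)/def2-SVP in the gas phase.

And what does the electronic barrier do when the geometries stay as they are and only the method of the energy changes? With the saddle point and the minima on both sides kept as optimised at B3LYP-D3(BJ)/def2-SVP, the barrier in electronic energy above the separated molecules in the gas phase comes to 12.9 kcal/mol at B3LYP-D3(BJ)/def2-SVP, 23.0 kcal/mol at B3LYP/6-31G(d), 19.5 kcal/mol at ωB97X-D/6-311+G(d,p), 17.2 kcal/mol at ωB97X-D/def2-SVP and 18.2 kcal/mol at ωB97M-V/def2-TZVP.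

How does each of these stand against the level of the geometry itself? For the first comparison, from B3LYP-D3(BJ)/def2-SVP to B3LYP/6-31G(d)//B3LYP-D3(BJ)/def2-SVP the barrier, counted from the separated molecules, rises by 10.1 kcal/mol; both barriers are in electronic energy in the gas phase. For the second, from B3LYP-D3(BJ)/def2-SVP to ωB97X-D/def2-SVP//B3LYP-D3(BJ)/def2-SVP the barrier, counted from the separated molecules, rises by 4.3 kcal/mol; both barriers are in electronic energy in the gas phase. For the third, from B3LYP-D3(BJ)/def2-SVP to ωB97X-D/6-311+G(d,p)//B3LYP-D3(BJ)/def2-SVP the barrier, counted from the separated molecules, rises by 6.6 kcal/mol; both barriers are in electronic energy in the gas phase.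

Where does the step lead? It leads to `COC(=O)CCC1=C[C@](C)(C(=O)OC)N=N1`, with a ring of five atoms. The path has a reaction energy of -36.6 kcal/mol between the minima at the two ends of the path, in electronic energy at B3LYP-D3(BJ)/def2-SVP in the gas phase. The path also has a reaction energy of -41.9 kcal/mol between the minima at the two ends of the path, in electronic energy at ωB97M-V/def2-TZVP//B3LYP-D3(BJ)/def2-SVP in the gas phase.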